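Question: given `C[O:1][CH:5](O)[CH:9]1[O:8][O:3]1`, which bonds change in each of two computed steps laid end to end, what do the two saddle points look like, and how high does this chain of steps stand?

Answer. In step 1 C9-O1 and C5-O3 form and C9-O3 and C5-O1 break. Two bonds break and two bonds form, and every one of them joins a carbon to an oxygen. What that leaves behind can be read off the drawings. The starting molecule holds a three-membered ring made of one carbon and two oxygens, with a side chain on the ring carbon. With labels it is written `C[O:1][CH:5](O)[CH:9]1[O:3][O:8]1`. The ring carbon is C9 and the ring oxygens are O3 and O8. The neighbouring carbon C5 stands outside the ring and bears three things besides C9: a hydrogen, a hydroxyl group and the methoxy oxygen O1. The methyl group on O1 and the hydroxyl group take no part in the change.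

Two oxygens change places between the two carbons. In the reactant O1 is bonded to C5 and O3 to C9; in the product O1 is bonded to C9 and O3 to C5. O3 keeps O8 as a neighbour, and O8 keeps C9. The product of the first step is `COC1OOC1O`, with labels `C[O:1][CH:9]1[O:8][O:3][CH:5]1O`. Its ring has four members, two carbons and two oxygens, where the reactant's ring had three. The ring atoms, read around, are C9, O8, O3 and C5. The methoxy group stands on C9 and the hydroxyl group on C5.

At the saddle point the reacting atoms C9, O1, C5 and O3 form a ring of four atoms. How long are the four changing bonds in that picture? The optimised structure has 1.92 Å for C9-O3 and 1.89 Å for C5-O1 and 1.71 Å for C9-O1 and 2.40 Å for C5-O3 at the saddle point of step 1. Bond orders put a second measure beside the lengths: charges are IAO charges and bond orders are Wiberg bond orders in the IAO basis, at B3LYP-D3(BJ)/def2-SVP on the data set's geometries. How much bond order does each of the four contacts carry? For the two bonds that break the calculation finds a C9-O3 bond order of 0.25 at the saddle point of step 1 and a C5-O1 bond order of 0.40. The two bonds that form carry a C9-O1 bond order of 0.55 and a C5-O3 bond order of 0.14.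

Labels run through the whole chain; which of several like atoms carries a label into the next step is our convention and no finding.

In step 2 C5-O1 forms and C5-O3 and C9-O1 break. Two bonds break and one bond forms in this step, and a fourth changes its order. The reactant of the second step is the four-membered ring just described. In it O1 is bonded to C9 and O3 to C5. In the product O1 is bonded to C5, and O3 has one neighbour, O8. With C5-O3 broken the ring is open. The product is `CO[C@H](O)/C=[O+]\[O-]`, with labels `C[O:1][C@H:5](O)/[CH:9]=[O+:8]\[O-:3]`. It has no ring. C5 bears the methoxy group, the hydroxyl group, a hydrogen and C9. On C9 hangs a chain of two oxygens: C9-O8 rises to a double bond, O8 is drawn with a formal positive charge and the terminal O3 with a formal negative charge. The drawing also fixes the arrangement at C5 and about the double bond.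

Which lengths does the saddle point of the second step show for the three bonds that form or break? Its optimised structure shows 2.38 Å for C5-O3 and 1.69 Å for C9-O1 and 1.91 Å for C5-O1 at the saddle point of step 2. In bond orders, the breaking pair comes out with a C5-O3 bond order of 0.21 and a C9-O1 bond order of 0.56. The forming bond and the bond of C9 to O8 carry a C5-O1 bond order of 0.37 and a C9-O8 bond order of 1.32.

From the first structure to the last, by the labels: C9-O3 was there at the start and is not at the end; C9-O1 and C5-O3 form and break again on the way; C5-O1 breaks and forms again on the way.

The drawings say nothing on energy. How high does each saddle point stand, and do the two steps belong end to end at all?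

The energies are electronic energies, without zero-point or thermal corrections; the level is B3LYP-D3/TZVP, the medium the gas phase; a barrier counts from the molecule before its step, optimised on its own. The RGD1 data set reports no path followed from any of these saddle points at a DFT level: it tied each to its reaction by a trained classifier; the energies, at B3LYP-D3/TZVP, are the set's; the bond orders and charges, at B3LYP-D3(BJ)/def2-SVP on its geometries, are ours. The data set lists steps 1 and 2 in the opposite direction: there the side told here as the reactant is listed as the product, and the barrier told here is counted from the data set's own energies of the saddle point and of that side. The data set computed each step by itself, as a separate entry. Laying them end to end is our doing: one entry's product is the next entry's reactant, and its energies in the two entries agree within 0.05 kcal/mol. Nothing in the numbers says that a molecule would take this road. Step by step, in kcal/mol from the starting molecule, a minus sign for below: barrier 62.7, saddle point 62.7, product -1.5; barrier 63.2, saddle point 61.7, product 17.4.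

On the two barriers side by side: step 2's barrier, 63.2 kcal/mol, is the largest, but step 1's, 62.7 kcal/mol, lies within 3.0 kcal/mol of it: no step of this chain is called the slowest. The top of the chain: the saddle point of step 1, 62.7 kcal/mol above the starting molecule, is the highest point of this chain. Where the last structure stands: this chain ends 17.4 kcal/mol above the starting molecule. One height, taken apart: the product of step 1 lies 1.5 kcal/mol below the starting molecule; step 2's barrier is 63.2 kcal/mol; so its saddle point lies 61.7 kcal/mol above the starting molecule. Then the rise: from the product of step 1 to the saddle point of step 2 this chain rises by 63.2 kcal/mol: the largest rise from any of its points to a later saddle point.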